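`[CH:7]#[N+:5][NH-:3].C1COC([C:2]#[N:4])O1>>C1COC([c:2]2[nH:3][n:5][cH:7][n:4]2)O1`

`[CH:7]#[N+:5][NH-:3].FC(F)(F)[C:2]#[N:4]>>FC(F)(F)[c:2]1[nH:3][n:5][cH:7][n:4]1`

The two reactions shown share their class: either one, taken from left to right as drawn, is a 1,3-dipolar cycloaddition of a nitrile imine to a cyano group.

Both the 1,3-dioxolan-2-yl member and the trifluoromethyl member start from the same nitrile imine, a chain of three atoms, C7, N5 and N3, with a triple bond between C7 and N5, a plus charge on N5 and a minus charge on N3. The other molecule on each left-hand side carries a cyano group, with C2 triple-bonded to N4. Each right-hand side is one neutral molecule: a five-membered ring of C2, N3, N5, C7 and N4, with hydrogen on N3 and on C7. In both reactions the right-hand side has two bonds that the left-hand side lacks: C7-N4 forms and N3-C2 forms, and these two close the ring. No drawn bond is gone altogether. C7-N5 and N4-C2, triple on the left-hand side, are ring double bonds on the right-hand side when the ring is drawn with fixed bonds. The charges on N5 and N3 are gone. One group is changed: the 1,3-dioxolan-2-yl group in one member, the trifluoromethyl group in the other. On the left-hand side it sits directly on C2, the cyano carbon, and on the right-hand side it sits on that same atom, now the ring carbon between N3 and N4.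

The four numbers rest on the structures optimised at B3LYP-D3(BJ)/def2-SVP; a difference of 1.0 kcal/mol or less is too close to call; above that, the lower reaction energy is the more negative or less positive one; gas phase and electronic energy are common to the four reaction energies; either member's reaction energy is a difference between the separate, relaxed molecules of the two sides: right-hand side less left-hand side.

The 1,3-dioxolan-2-yl member has a reaction energy of -85.9 kcal/mol at B3LYP-D3(BJ)/def2-SVP, the trifluoromethyl member one of -90.4 kcal/mol; the two differ by 4.5 kcal/mol, with the trifluoromethyl member the lower.

The reaction energies at ωB97M-V/def2-TZVP are -87.4 kcal/mol (the 1,3-dioxolan-2-yl member) and -92.4 kcal/mol (the trifluoromethyl member); the two differ by 5.0 kcal/mol, with the trifluoromethyl member the lower.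

On paper, the trifluoromethyl member's reaction forwards and the 1,3-dioxolan-2-yl member's backwards add up to an exchange, whose energy is the trifluoromethyl member's reaction energy less the 1,3-dioxolan-2-yl member's.

The 1,3-dioxolan-2-yl member's reaction energy shifts by -1.5 kcal/mol between B3LYP-D3(BJ)/def2-SVP and ωB97M-V/def2-TZVP; the trifluoromethyl member's shifts by -2.0 kcal/mol; the difference was -4.5 kcal/mol and becomes -5.0 kcal/mol: a change of 0.5 kcal/mol.

For this class the count runs over 30 pairs, which draw on 34 reactions: signs aside, the median is 2.0 kcal/mol for a reaction energy's shift and 0.6 kcal/mol for a difference's change, and 1.1 kcal/mol bounds the change in eight pairs out of ten; of 20 pairs with a lower member at B3LYP-D3(BJ)/def2-SVP, that member is still the lower at ωB97M-V/def2-TZVP in 20, the other one in none, and the call is too close in none; that count includes this pair.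

For one more pair from the class, the difference at ωB97M-V/def2-TZVP can be put equal to the one at B3LYP-D3(BJ)/def2-SVP, a rule that is off by 1.1 kcal/mol or less eight times out of ten; in 20 of the 20 ranked pairs the lower member stays the same; one reaction energy alone shifts by 2.0 kcal/mol in the median, at least double the 0.6 kcal/mol of a difference; agreement between the two settings is counted; the accuracy of either level is a separate matter.

Held against that rule, this pair's difference changes by 0.5 kcal/mol, within the rule's 1.1 kcal/mol; and the trifluoromethyl member keeps the lower reaction energy from B3LYP-D3(BJ)/def2-SVP to ωB97M-V/def2-TZVP.

How often such an estimate holds was counted on some computed cases of the class; for further cases it may hold less often.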